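Two bonds have to be made in `CO[C:5]([CH:1]=[CH2:6])=[CH2:2].O=C1C=CC(=O)[CH:3]=[C:7]1F>>CO[C:5]1=[CH:1][CH2:6][C@H:3]2C(=O)C=CC(=O)[C@@:7]2(F)[CH2:2]1`: C6-C3 forms and C2-C7 forms.

The step drawn here, read from left to right, is a Diels-Alder reaction.

The drawn structures also differ elsewhere. C1-C5 rises to a double bond. C6-C1 drops to a single bond, C5-C2 drops to a single bond, and C3-C7 drops to a single bond. C5 carries the methoxy group and C7 carries the fluorine.

Where does the geometry come from? The saddle point and the minima on both sides were optimised at B3LYP-D3(BJ)/def2-SVP in the gas phase. At the saddle point the reacting atoms form a ring of six atoms, in the endo arrangement.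

How high is the barrier, what is the reaction energy, and how far do these numbers differ from level to level?

Unless something else is named, an energy here is an electronic energy at B3LYP-D3(BJ)/def2-SVP in the gas phase, and a barrier is counted from the separated molecules. The step starts with a barrier of 8.2 kcal/mol at B3LYP-D3(BJ)/def2-SVP in the gas phase, in electronic energy, above the separated molecules. For the two sides the calculation gives a -44.4 kcal/mol reaction energy at B3LYP-D3(BJ)/def2-SVP in the gas phase, in electronic energy, between the separate, relaxed molecules of the two sides.

Every other level here is a single-point energy on these optimised structures.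

What happens when the basis set alone is changed? The step then has a barrier of 12.6 kcal/mol at B3LYP-D3(BJ)/def2-TZVP//B3LYP-D3(BJ)/def2-SVP in the gas phase, in electronic energy, above the separated molecules. The two sides come with a -36.2 kcal/mol reaction energy at B3LYP-D3(BJ)/def2-TZVP//B3LYP-D3(BJ)/def2-SVP in the gas phase, in electronic energy, between the separate, relaxed molecules of the two sides. In electronic energy in the gas phase, the change from B3LYP-D3(BJ)/def2-SVP to B3LYP-D3(BJ)/def2-TZVP//B3LYP-D3(BJ)/def2-SVP raises the barrier, counted from the separated molecules, by 4.4 kcal/mol.

What comes of a different functional on that same basis set? This step then has a barrier of 9.5 kcal/mol at PBE0-D3(BJ)/def2-TZVP//B3LYP-D3(BJ)/def2-SVP in the gas phase, in electronic energy, above the separated molecules. Its two sides carry a -46.9 kcal/mol reaction energy at PBE0-D3(BJ)/def2-TZVP//B3LYP-D3(BJ)/def2-SVP in the gas phase, in electronic energy, between the separate, relaxed molecules of the two sides. In electronic energy in the gas phase, the change from B3LYP-D3(BJ)/def2-SVP to PBE0-D3(BJ)/def2-TZVP//B3LYP-D3(BJ)/def2-SVP raises the barrier, counted from the separated molecules, by 1.3 kcal/mol.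

And a third functional on that basis set? Here the step has a barrier of 15.4 kcal/mol at ωB97M-V/def2-TZVP//B3LYP-D3(BJ)/def2-SVP in the gas phase, in electronic energy, above the separated molecules. Beside it stands a -46.5 kcal/mol reaction energy at ωB97M-V/def2-TZVP//B3LYP-D3(BJ)/def2-SVP in the gas phase, in electronic energy, between the separate, relaxed molecules of the two sides. In electronic energy in the gas phase, the change from B3LYP-D3(BJ)/def2-SVP to ωB97M-V/def2-TZVP//B3LYP-D3(BJ)/def2-SVP raises the barrier, counted from the separated molecules, by 7.2 kcal/mol.

Two levels remain, and they share another basis set. What do they give? The first of them assigns the step a barrier of 12.1 kcal/mol at M06-2X/6-311+G(d,p)//B3LYP-D3(BJ)/def2-SVP in the gas phase, in electronic energy, above the separated molecules. It pairs this with a -46.9 kcal/mol reaction energy at M06-2X/6-311+G(d,p)//B3LYP-D3(BJ)/def2-SVP in the gas phase, in electronic energy, between the separate, relaxed molecules of the two sides. In electronic energy in the gas phase, the change from B3LYP-D3(BJ)/def2-SVP to M06-2X/6-311+G(d,p)//B3LYP-D3(BJ)/def2-SVP raises the barrier, counted from the separated molecules, by 3.9 kcal/mol.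

The second of them assigns the step a barrier of 14.4 kcal/mol at ωB97X-D/6-311+G(d,p)//B3LYP-D3(BJ)/def2-SVP in the gas phase, in electronic energy, above the separated molecules. It pairs this with a -47.6 kcal/mol reaction energy at ωB97X-D/6-311+G(d,p)//B3LYP-D3(BJ)/def2-SVP in the gas phase, in electronic energy, between the separate, relaxed molecules of the two sides. In electronic energy in the gas phase, the change from B3LYP-D3(BJ)/def2-SVP to ωB97X-D/6-311+G(d,p)//B3LYP-D3(BJ)/def2-SVP raises the barrier, counted from the separated molecules, by 6.2 kcal/mol.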